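How high is the barrier of this step, and how much does that figure depend on the calculation behind it?

Let us start with what stands on the reacting atoms in the drawing: `C=C[CH:8]=[O:9].C[CH2:4][CH2:3][OH:5]>>[O:5]=[CH2:3].C=C[CH:8]([OH:9])[CH2:4]C`. A carbon-carbon bond forms, a hydrogen-oxygen bond forms, a carbon-carbon bond breaks, a hydrogen-oxygen bond breaks, a carbon-oxygen single bond becomes a double bond and a carbon-oxygen double bond becomes a single bond: this step and the other members of its class, steps that start from two molecules, taken from a public data set and computed anew, share this pattern of bonds. The sorting looks at the changing bonds and at which of them share an atom, at nothing beyond in the molecules; the members hold up to 10 non-hydrogen atoms.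

The aldehyde `C=C[CH:8]=[O:9]` is propenal: C8 is its carbonyl carbon, and it bears one hydrogen, a vinyl group and the doubly bonded O9. The alcohol `C[CH2:4][CH2:3][OH:5]` is propanol: C3 is the methylene carbon that holds the hydroxyl oxygen O5, H5 sits on that oxygen, and C4 is the neighbouring methylene carbon, which bears the methyl group. In the alcohol, C3-C4 breaks and O5-H5 breaks. The new bond C4-C8 joins the two molecules, and the new bond H5-O9 gives the carbonyl oxygen its hydrogen. C3-O5 rises to a double bond, and C8-O9 drops to a single bond. At the saddle point, C3, C4, C8, O9, H5 and O5 form a ring of six atoms. The products are formaldehyde, `C=O`, and the allylic alcohol `C=C[CH:8]([OH:9])[CH2:4]C`, whose C8 now bears a hydroxyl group and an ethyl group.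

The geometries come from B3LYP-D3(BJ)/def2-SVP; the barriers, electronic energies in the gas phase, count from the separated molecules. From B3LYP/def2-SVP to B3LYP-D3(BJ)/def2-SVP this step's barrier goes from 68.5 kcal/mol to 61.0 kcal/mol: by -7.5 kcal/mol. Eight of ten of the 119 steps of its class computed alike show a move between -8.1 kcal/mol and -5.0 kcal/mol, with a median of -6.4 kcal/mol: this step lies inside that span. In eight of ten or more of these steps the class's median, added to the barrier at B3LYP/def2-SVP, gave the barrier at B3LYP-D3(BJ)/def2-SVP to within 1.7 kcal/mol: on a next step of the class computed alike allow for that much. This step's own barriers, 68.5 kcal/mol at B3LYP/def2-SVP and 61.0 kcal/mol at B3LYP-D3(BJ)/def2-SVP, differ by 7.5 kcal/mol; with the median added the sum reads 62.1 kcal/mol and misses by 1.1 kcal/mol: within the allowance. This step is itself among the 119 steps counted.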